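The question: which bonds must be made and broken in `C=CC[N+:1](=[CH2:4])[O-:5].COC[C:6]#[CH:7]>>C=CC[N:1]1[CH2:4][CH:7]=[C:6](COC)[O:5]1`, and what does the calculation give for its barrier? The step drawn here, read from left to right, is a 1,3-dipolar cycloaddition of a nitrone to an alkyne.

Two bonds have to be made, C4-C7 and O5-C6. The drawings show no bond broken outright: C4-N1 drops to a single bond and C7-C6 drops to a double bond, while N1-O5 is drawn as a single bond on both sides of the arrow. The nitrone `C=CC[N+:1](=[CH2:4])[O-:5]` carries three reacting atoms in a row: the methylene carbon C4, the nitrogen N1 and the oxygen O5. N1 bears the formal positive charge and an allyl group, O5 bears the formal negative charge, and C4 bears two hydrogens. The alkyne `[CH:7]#[C:6]COC` brings the triple bond C7-C6. C7 is its terminal carbon and bears one hydrogen, and C6 bears a methoxymethyl group. The carbon-carbon double bond of the allyl group and the ether oxygen of the methoxymethyl group stand outside the reacting atoms and are drawn unchanged in the product. At the saddle point, N1, C4, C7, C6 and O5 form a ring of five atoms. The product `C=CC[N:1]1[CH2:4][CH:7]=[C:6](COC)[O:5]1` holds a new neutral ring of five atoms, in which N1 keeps the allyl group, C7 keeps its hydrogen, and C6 bears O5 and the methoxymethyl group.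

Counted from the separated molecules: electronic energies, gas phase, geometries from B3LYP-D3(BJ)/def2-SVP throughout. Between B3LYP/def2-SVP and B3LYP-D3(BJ)/def2-SVP this step's barrier moves by -6.8 kcal/mol: from 12.5 kcal/mol to 5.7 kcal/mol. The 194 steps of its class computed alike show -7.7 kcal/mol in the median for that change, eight of ten between -9.1 kcal/mol and -6.1 kcal/mol: this step lies inside that span. The barrier at B3LYP/def2-SVP with the class's median added came within 1.6 kcal/mol of the barrier at B3LYP-D3(BJ)/def2-SVP in eight of ten or more of these steps: allow for as much on a next step of the class. On this step itself 12.5 kcal/mol with the median added gives 4.8 kcal/mol, 0.9 kcal/mol from the 5.7 kcal/mol at B3LYP-D3(BJ)/def2-SVP: within that allowance.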